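`C[S@:4](=[O:9])[C:8](C)(Cc1c(F)c(F)c(F)c(F)c1F)[CH3:5]>>C[S:4][OH:9].C[C:8](Cc1c(F)c(F)c(F)c(F)c1F)=[CH2:5]`

`COC(=O)C[C:8](C)([CH3:5])[S@:4](C)=[O:9]>>COC(=O)C[C:8](C)=[CH2:5].C[S:4][OH:9]`

The two reactions drawn here belong to one class: read from left to right, each is a sulfoxide syn elimination.

The single change between the two structures is one group: a pentafluorophenyl ring in the pentafluorophenyl member, a methoxycarbonyl group in the methoxycarbonyl member. The rest of the two reactants is drawn alike. Each reactant is a methyl sulfoxide in which S4 carries a methyl group, the oxygen O9 and the carbon C8. C8 is bonded to S4, to the methyl carbon C5 that holds H5, to a second, unlabelled methyl group and to a methylene carbon. The changed group stands on that methylene carbon, one carbon away from C8. Neither the group nor the methylene carbon carries a label, and no bond to either of them forms or breaks. The pentafluorophenyl ring is a six-membered carbon ring with five fluorine atoms, bonded through its remaining ring carbon. The methoxycarbonyl group is an ester group, bonded through its carbonyl carbon. In both members H5-O9 forms, H5-C5 breaks and C8-S4 breaks. C5-C8 rises to a double bond, and S4-O9 drops to a single bond. S4 keeps its methyl group and O9. The products are methanesulfenic acid `CSO`, common to both members, and an alkene with C5 as its methylene end: `C=C(C)Cc1c(F)c(F)c(F)c(F)c1F` for the pentafluorophenyl member, `C=C(C)CC(=O)OC` for the methoxycarbonyl member.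

The numbers compared are barriers at B3LYP-D3(BJ)/def2-SVP in the gas phase; each structure is optimised at B3LYP-D3(BJ)/def2-SVP, and the harmonic frequencies are computed on it at the same level; a barrier means, for both members, the height above the reactant at its lowest located minimum; two barriers that lie 1.0 kcal/mol or less apart count as too close to call; 298.15 K and 1 atm, ideal gas, are the conditions of the free energies.

In electronic energy one finds a barrier of 23.1 kcal/mol for the pentafluorophenyl member and of 24.3 kcal/mol for the methoxycarbonyl member: the two lie 1.2 kcal/mol apart, and the pentafluorophenyl member has the lower barrier.

The barriers in free energy are 19.0 kcal/mol for the pentafluorophenyl member and 18.8 kcal/mol for the methoxycarbonyl member, a gap of 0.2 kcal/mol: too close to call.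

The change from electronic energy to free energy moves the pentafluorophenyl member's barrier by -4.1 kcal/mol and the methoxycarbonyl member's by -5.5 kcal/mol; with its sign, as the methoxycarbonyl member's barrier less the pentafluorophenyl member's, the gap reads +1.2 kcal/mol and then -0.2 kcal/mol: a move of 1.4 kcal/mol.

Among 71 counted pairs that 85 reactions of the class form, the sizes of the moves have these medians: 4.3 kcal/mol for a barrier, 0.6 kcal/mol for a gap; for eight of ten gaps the move is 1.4 kcal/mol or less; 41 of the pairs have a gap that is called in electronic energy: in free energy the order is kept in 33 of these, turned round in none and too close to call in 8; this pair is among those counted.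

For a further pair of this class, the gap in electronic energy carries over to free energy as it is, within 1.4 kcal/mol in eight cases of ten; a single barrier is another matter: its median move, 4.3 kcal/mol, is at least twice the gap's, 0.6 kcal/mol; what is counted is what the change of the kind of energy does to a pair's gap, not the error of the harmonic treatment.

This pair's own move of the gap, 1.4 kcal/mol, lies within the 1.4 kcal/mol that covers eight cases of ten; and the order that is called in electronic energy cannot be called in free energy.

How often such an estimate holds was counted on some computed cases of the class; for further cases it may hold less often.

The electronic barriers are better taken from ωB97M-V/def2-TZVP, which on the same geometries gives 35.4 kcal/mol for the pentafluorophenyl member and 35.6 kcal/mol for the methoxycarbonyl member. By those values the two barriers are too close to rank. In free energy, by the same corrections as above, they become 31.3 kcal/mol for the pentafluorophenyl member and 30.1 kcal/mol for the methoxycarbonyl member, so there the methoxycarbonyl member has the lower barrier.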